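What could the forecaster see, and what could it not? It had the structures, the bonds that change, the level, the medium and the question, and it had no number at all. The step as drawn is `COc1cccc(C[S:3]C)c1.[CH3:5][Br:7]>>COc1cccc(C[S@@+:3](C)[CH3:5])c1.[Br-:7]`. The step drawn here, read from left to right, is a bimolecular alkylation of a sulfide by an alkyl halide to a sulfonium salt. Anyone can read the essentials off this drawing. S3 carries a methyl group and a benzyl arm, and the ring bears a methoxy group in the meta position. C5 carries three hydrogens and Br7. S3-C5 forms and C5-Br7 breaks, and two neutral molecules give a cation and a bromide anion. Partner A is `COc1cccc(C[S:3]C)c1`, which bears S3, and partner B is `[CH3:5][Br:7]`, which bears C5 and Br7.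

The forecaster reasoned that S3 would attack C5 from the side opposite Br7. It thought partner A would be an ordinary soft nucleophile. It judged that partner B would offer a decent leaving group. The surrounding medium was thought to stabilise the charge-separated transition state and the ionic products. Bringing two molecules together should cost entropy and add to the free-energy barrier. The forecaster inferred its value for the barrier from these considerations. It assumed that the step would be roughly balanced in free energy in this medium. With both bonds running to a soft atom, the transition state was expected to be neither early nor late. It expected C5-Br7 to be stretched beyond its reactant length and S3-C5 to remain stretched beyond its product length, by like amounts.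

All of that is still reasoning without a measurement of any kind, so what has to be established first? Is there one passage over one saddle point, or several? Along the path the bonds change in one stage, and the saddle point has a single imaginary frequency of 441i cm-1.

Next come the lengths, beginning with the bond that breaks. The calculation sets C5-Br7 at 1.97 Å at the reactant end of the path against C5-Br7 at 2.45 Å at the transition state. The forecast of 2.45 Å for C5-Br7 was exactly right, which counts as a hit.

The bond that forms needs its own reference point. The optimised structures set S3-C5 at 1.81 Å at the product end of the path against S3-C5 at 2.44 Å at the transition state. The forecast of 2.35 Å for S3-C5 was 0.09 Å too short, which counts as a hit.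

Lengths are one yardstick, but a sceptic wants a second, and it must be defined. Here bond orders are Wiberg bond orders in the IAO basis and charges are IAO charges, at B3LYP-D3(BJ)/ma-def2-SVP (with p functions on hydrogen). What does the transition state hold on this measure? It has a bond order of 0.41 for S3-C5 at the transition state and a bond order of 0.51 for C5-Br7. How far has each bond travelled? In the calculation, S3-C5 has made 41% of its change in bond order, and C5-Br7 has made 49% of its change in bond order. On average the two forming and breaking bonds stand at 45% of their change in bond order, with a synchronicity of 0.90 at the transition state. The blind forecast that the transition state would be central holds: this is a central transition state.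

Where has the electron density gone by then? S3 starts with a charge of 0.04 e on S3 at the reactant end of the path and reaches a charge of 0.28 e on S3 at the transition state. Br7 starts with a charge of -0.12 e on Br7 at the reactant end of the path and reaches a charge of -0.60 e on Br7 at the transition state. Counted by whole molecules, partner A has given up 0.33 e of charge at the transition state, and partner B has taken up 0.33 e of charge at the transition state.

Which pair of frontier orbitals is the relevant one for that flow? The gap from the HOMO of partner B to the LUMO of partner A at B3LYP-D3(BJ)/ma-def2-SVP (with p functions on hydrogen), 7.0 eV, is larger than the gap from the HOMO of partner A to the LUMO of partner B at B3LYP-D3(BJ)/ma-def2-SVP (with p functions on hydrogen), 5.7 eV.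

Energies come next, and their convention has to be fixed beforehand: what follows is free energy (low modes after Grimme, 1 atm) at ωB97M-V/def2-TZVP on geometries from B3LYP-D3(BJ)/ma-def2-SVP (with p functions on hydrogen) in a conductor-like polarizable continuum model of acetonitrile wherever nothing else is named, with each barrier counted from the separated molecules; the geometries were optimised in that medium too. How do the two sides of the step compare? The calculation places them at a reaction energy of -2.4 kcal/mol in free energy (low modes after Grimme, 1 atm) between the separate, relaxed molecules of the two sides at ωB97M-V/def2-TZVP//B3LYP-D3(BJ)/ma-def2-SVP (with p functions on hydrogen) in a conductor-like polarizable continuum model of acetonitrile.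

What does it cost to bring each partner into shape? The electronic distortion energy of partner B at B3LYP-D3(BJ)/ma-def2-SVP (with p functions on hydrogen) in a conductor-like polarizable continuum model of acetonitrile, 20.7 kcal/mol, is larger than that of partner A, 0.1 kcal/mol. Against that cost stands an electronic interaction energy of -10.6 kcal/mol between the two distorted partners at the transition state at B3LYP-D3(BJ)/ma-def2-SVP (with p functions on hydrogen) in a conductor-like polarizable continuum model of acetonitrile. The climb itself remains to be asked about, in two kinds of energy. The electronic profile has a barrier of 10.3 kcal/mol in electronic energy above the separated molecules at B3LYP-D3(BJ)/ma-def2-SVP (with p functions on hydrogen) in a conductor-like polarizable continuum model of acetonitrile. The free-energy profile has a barrier of 28.0 kcal/mol in free energy (low modes after Grimme, 1 atm) above the separated molecules at ωB97M-V/def2-TZVP//B3LYP-D3(BJ)/ma-def2-SVP (with p functions on hydrogen) in a conductor-like polarizable continuum model of acetonitrile. The blind forecast of 22.0 kcal/mol for the barrier in free energy (low modes after Grimme, 1 atm) above the separated molecules at ωB97M-V/def2-TZVP//B3LYP-D3(BJ)/ma-def2-SVP (with p functions on hydrogen) in a conductor-like polarizable continuum model of acetonitrile was 6.0 kcal/mol too low.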